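Which groups sit at the reacting atoms of `c1cncc([N+:3](=[CH2:10])[CH-:7]/[CH:4]=[CH:8]\[CH3:2])c1>>c1cncc([N:3]([CH3:10])/[CH:7]=[CH:4]\[CH:8]=[CH2:2])c1`? On the left side, C2 is a methyl group on C8 and holds H2, while C10 is a methylene end, double-bonded to N3. N3 bears the formal positive charge and C7 the formal negative charge. N3 also carries a pyridine ring, joined through the ring carbon meta to the ring nitrogen.

The step drawn here, read from left to right, is a [1,6] shift of hydrogen from a methyl group, cis to the dipole on the far carbon of the vinyl group, to the methylene end of a vinyl azomethine ylide, giving an N-methyl-1-aminodiene.

What stands on the product side? It is a neutral molecule, with a formal charge on no atom. C10 is a methyl group on N3, and C2 is the methylene terminus of a diene that runs C7, C4, C8, C2.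

Which bonds to hydrogen change? H2-C10 forms and H2-C2 breaks: H2 leaves the carbon of the methyl group on the left and ends on C10.

What changes among the heavy atoms? N3-C10 drops to a single bond, and C8-C4 drops to a single bond. C4-C7 rises to a double bond, and C2-C8 rises to a double bond. Across the new double bond C4-C7, the product is drawn cis, with N3 and C8 on one side.

Throughout this class one molecule becomes another; the geometries, the harmonic frequencies and the energies all come from one level, B3LYP-D3(BJ)/def2-SVP in the gas phase; for both reaction energies the reactant side's energy is taken off the product side's: a difference between the reactant and the product, each at its lowest located minimum.

For this step the calculation gives a reaction energy of -26.1 kcal/mol in electronic energy and of -24.7 kcal/mol with zero-point energy: its correction is +1.4 kcal/mol.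

Every vibration keeps some energy even at absolute zero, its zero-point energy, and the correction is the change of that energy; the number of molecules stays the same, so no free motion is traded for vibration: the correction comes from vibrations that have grown stiffer or softer.

Across all classes, over 17,607 computed steps in which one molecule becomes another (none larger than 26 non-hydrogen atoms), the corrections have 0.0 kcal/mol as their median, and four in five of them lie from -0.9 kcal/mol to +1.9 kcal/mol; without a class to go by, the rule by the count of molecules gives the estimate: the electronic reaction energy itself, with a margin of 1.9 kcal/mol.

Narrowed to this class (127 counted steps) the median correction is +1.0 kcal/mol and four in five fall between +0.6 kcal/mol and +1.6 kcal/mol; this step lies inside that range.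

With the class known, add 1.0 kcal/mol to a further step's electronic reaction energy to get the one with zero-point energy, with a margin of 0.6 kcal/mol, and at least four in five of the counted corrections lie that near the median; a margin here is on the correction alone, not on the reaction energy's own accuracy; this class's margin exceeds half of its median correction (0.6 kcal/mol against 1.0 kcal/mol): four in five counted steps are corrected the same way, by anything from +0.6 kcal/mol to +1.6 kcal/mol, so the class's rule gives the sign rather than the amount.

This step by the count of molecules: -26.1 kcal/mol unchanged, against -24.7 kcal/mol from the calculation, a gap of 1.4 kcal/mol, inside the count's margin of 1.9 kcal/mol.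

By the class's median, -26.1 kcal/mol plus 1.0 kcal/mol, the estimate for this step is -25.1 kcal/mol: a gap of 0.4 kcal/mol to the computed -24.7 kcal/mol, inside the class's margin of 0.6 kcal/mol; the nearer estimate is the class's.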